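Which bonds have to be made and broken in the step `COC(=O)[c:4]1c(=O)o[cH:6][cH:5][cH:7]1.CS[C:1](C)=[CH2:3]>>COC(=O)[C@:4]12C(=O)O[C@H:6]([CH:5]=[CH:7]1)[C@@:1](C)(SC)[CH2:3]2`, what does each molecule on the two sides consist of, and what stands at the reacting atoms? The step drawn here, read from left to right, is a Diels-Alder reaction of a 2-pyrone with an alkene. Two bonds are new on the product side: C4-C3 forms and C6-C1 forms. No bond is gone outright on the product side; the remaining changes lie in bond order. C3-C1 drops to a single bond, C4-C7 drops to a single bond, C5-C6 drops to a single bond, and C7-C5 rises to a double bond. The first reactant, `COC(=O)[c:4]1[cH:7][cH:5][cH:6]oc1=O`, is a six-membered unsaturated lactone with a methyl ester group on the ring. Its ring carbon C4 carries that ester group and takes the bond to C3, and its ring carbon C6 carries one hydrogen and the ring oxygen and takes the bond to C1. The second reactant, `[CH2:3]=[C:1](C)SC`, is an alkene with two different ends. C3 is its methylene end, with two hydrogens, and C1 carries a methyl group and a methylthio group. The product, `COC(=O)[C@@:4]12[CH:7]=[CH:5][C@@H:6](OC1=O)[C@@:1](C)(SC)[CH2:3]2`, is a single bicyclic lactone in which C4 and C6 are the bridgeheads. Three bridges run between them: C7 with C5, the lactone carbonyl carbon with the ring oxygen, and C3 with C1. C4, C6 and C1 each have a defined configuration in the drawing of the product. Both reaction energies are differences between the separate, relaxed molecules of the two sides, product side less reactant side; throughout this class two molecules become one; energies, geometries and harmonic frequencies alike come from B3LYP-D3(BJ)/def2-SVP, gas phase. For this step the calculation gives a reaction energy of -22.5 kcal/mol in electronic energy and of -18.2 kcal/mol with zero-point energy: its correction is +4.3 kcal/mol. Joining two molecules into one turns part of their free motion into vibrations; each vibration holds zero-point energy even at absolute zero, and the product side carries more of that energy. Leaving the class aside and counting all 22,029 computed steps in which two molecules become one, none larger than 28 non-hydrogen atoms, +4.5 kcal/mol is the median correction, and from +3.4 kcal/mol to +5.6 kcal/mol lie four in five; a step of an unknown class can go by this: add 4.5 kcal/mol to its electronic reaction energy, give or take 1.1 kcal/mol. That count is mostly of cycloadditions, though, and a whole class of any kind can lie outside its margin. Counting this class alone, 317 steps give a median correction of +4.5 kcal/mol, four in five between +4.1 kcal/mol and +4.9 kcal/mol; this step's own correction lies inside that range. With the class known, add 4.5 kcal/mol to a further step's electronic reaction energy to get the one with zero-point energy, with a margin of 0.4 kcal/mol, as far as that range reaches from the median; a margin here is on the correction alone, not on the reaction energy's own accuracy. This step by the coarser rule: -18.0 kcal/mol, against -18.2 kcal/mol from the calculation, a gap of 0.2 kcal/mol, inside that rule's margin of 1.1 kcal/mol. The class's rule on this step: -22.5 kcal/mol plus 4.5 kcal/mol gives -18.0 kcal/mol, 0.2 kcal/mol from the computed -18.2 kcal/mol, inside the class's margin of 0.4 kcal/mol; of the two rules neither lands nearer.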